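Which bonds change in the step `CS[C:6](=[S:3])[O:1][c:5]1ccccc1F>>CS[C:6]([S:3][c:5]1ccccc1F)=[O:1]`, and what is its barrier? C5-S3 has to be made and C5-O1 has to be broken. The step drawn here, read from left to right, is a 1,3 shift of an aryl group from oxygen to sulfur in O-aryl thiono compounds. The reactant `CS[C:6](=[S:3])[O:1][c:5]1ccccc1F` is built on the thiocarbonyl carbon C6, which has three neighbours: S3 through a double bond, O1 through a single bond, and the sulfur of a methylsulfanyl group through a single bond. O1 links C6 to the aromatic ring, with one single bond to each of C6 and C5. C5 is a ring carbon of a fluorophenyl group, and the fluorine stands on the ring carbon directly next to C5. S3 is a terminal atom in the reactant, bonded to C6 alone, and it is the atom that receives the aryl group. O1 and S3 are both bound to C6, which links them through that one carbon. In the product `CS[C:6](=[O:1])[S:3][c:5]1ccccc1F`, C5-S3 is the new bond, O1-C6 rises to a double bond and C6-S3 drops to a single bond, leaving O1 as a carbonyl oxygen on C6 and S3 as a sulfur bearing both C6 and C5. The two barriers told here count from the reactant at its lowest located minimum; in this class one molecule passes through the saddle point; all at B3LYP-D3(BJ)/def2-SVP, geometries and harmonic frequencies too, as an ideal gas at 298.15 K and 1 atm. Three terms lead from the electronic barrier to the free energy of activation: zero-point energy, thermal enthalpy, and minus the temperature times the entropy, each as a change. For this step the calculation gives 40.3 kcal/mol in electronic energy and 39.5 kcal/mol in free energy: its correction is -0.8 kcal/mol. Four in five of 253 counted steps of the class show a correction from -1.8 kcal/mol to -0.4 kcal/mol, median -1.1 kcal/mol; this step's correction lies inside that range. For a further step of the class: its electronic barrier less 1.1 kcal/mol, margin 0.7 kcal/mol: enough in at least four of five counted steps. On this step the rule predicts 39.2 kcal/mol, the calculation finds 39.5 kcal/mol, 0.3 kcal/mol away, inside the margin.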